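`N[C@@H:8]1[O:9][C:6](=O)[CH2:4]1`

Bonds that change: C8-C4 breaks and C6-O9 breaks. That takes apart the ring of `N[C@@H:8]1[O:9][C:6](=O)[CH2:4]1`, in which C8, O9, C6 and C4 are joined in a cycle, with the amino group on C8 and the carbonyl oxygen on C6. The two bonds of that cycle that stay are C4-C6 and C8-O9. In the drawn products each of them is a double bond: C4-C6 rises to a double bond in `O=[C:6]=[CH2:4]`, and C8-O9 rises to a double bond in `N[CH:8]=[O:9]`. So one molecule gives two fragments, and every ring bond takes part in the change. At the saddle point the reacting atoms form a ring of four atoms, the same four labels as above.

Note to self on how the numbers were obtained. The saddle point and the minima on both sides were optimised at B3LYP-D3(BJ)/def2-SVP in the gas phase. Every other level is a single point on those structures. Convention for these notes: what follows is electronic energy at B3LYP-D3(BJ)/def2-SVP in the gas phase wherever nothing else is named, with each barrier counted from the minimum at the reactant end of the path.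

Questions to carry through. How high is the climb to the saddle point at the geometry's own level? How much does the number move when only the level is changed? Do the two fragments end above or below the ring?

Starting point: the calculation gives a 38.5 kcal/mol barrier in electronic energy above the minimum at the reactant end of the path at B3LYP-D3(BJ)/def2-SVP in the gas phase. For the two ends of the path it gives a reaction energy of 9.8 kcal/mol in electronic energy between the minima at the two ends of the path at B3LYP-D3(BJ)/def2-SVP in the gas phase.

Next, the level with the same basis set. Here the calculation gives a 38.7 kcal/mol barrier in electronic energy above the minimum at the reactant end of the path at B3LYP/def2-SVP//B3LYP-D3(BJ)/def2-SVP in the gas phase. As for the change, going from B3LYP-D3(BJ)/def2-SVP to B3LYP/def2-SVP//B3LYP-D3(BJ)/def2-SVP, in electronic energy in the gas phase, moves the barrier, counted from the minimum at the reactant end of the path, by 0.3 kcal/mol, which counts as about the same. The reaction energy at this level comes out as a reaction energy of 8.6 kcal/mol in electronic energy between the minima at the two ends of the path at B3LYP/def2-SVP//B3LYP-D3(BJ)/def2-SVP in the gas phase.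

Then come the two levels that carry the other basis set. For one of them the calculation gives a 42.2 kcal/mol barrier in electronic energy above the minimum at the reactant end of the path at M06-2X/def2-TZVP//B3LYP-D3(BJ)/def2-SVP in the gas phase. Set against the starting point, going from B3LYP-D3(BJ)/def2-SVP to M06-2X/def2-TZVP//B3LYP-D3(BJ)/def2-SVP, in electronic energy in the gas phase, raises the barrier, counted from the minimum at the reactant end of the path, by 3.7 kcal/mol. Between the ends of the path it gives a reaction energy of 11.3 kcal/mol in electronic energy between the minima at the two ends of the path at M06-2X/def2-TZVP//B3LYP-D3(BJ)/def2-SVP in the gas phase.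

For the remaining level the calculation gives a 43.3 kcal/mol barrier in electronic energy above the minimum at the reactant end of the path at ωB97M-V/def2-TZVP//B3LYP-D3(BJ)/def2-SVP in the gas phase. Its reaction energy comes out as a reaction energy of 12.7 kcal/mol in electronic energy between the minima at the two ends of the path at ωB97M-V/def2-TZVP//B3LYP-D3(BJ)/def2-SVP in the gas phase. Against the starting point again, going from B3LYP-D3(BJ)/def2-SVP to ωB97M-V/def2-TZVP//B3LYP-D3(BJ)/def2-SVP, in electronic energy in the gas phase, raises the barrier, counted from the minimum at the reactant end of the path, by 4.9 kcal/mol.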